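Which bonds have to be made and which broken, between which labelled atoms, in `FC(F)(F)[C:4](CCCC/[CH:3]=[CH:7]/[CH:6]=[CH2:1])=[CH2:8]>>FC(F)(F)[C@@:4]12CCCC[C@H:3]1[CH:7]=[CH:6][CH2:1][CH2:8]2`?

The step drawn here, read from left to right, is an intramolecular Diels-Alder reaction.

Look at the product side, and you find two new bonds: C1-C8 and C3-C4. What is gone? No pair of atoms comes apart here; what you lose are double bonds. C1-C6, C7-C3 and C8-C4 each drop to a single bond, and C6-C7 rises to a double bond.

What is the reactant? It is one open-chain molecule with a diene at one end, with double bonds at C3-C7 and C1-C6. At its other end stands C4, doubly bonded to the methylene end C8. Four methylene groups link C4 to C3.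

And the product? It is a bicyclic molecule of two six-membered rings that share one bond, and one of the two rings holds a single carbon-carbon double bond. Walk round that ring and you meet C3, C7, C6, C1, C8 and C4. The shared bond is C3-C4.

What sits at the atoms that react? C4 carries the trifluoromethyl group and C3 a hydrogen, while C1 and C8 are both methylene carbons. C6 and C7 each carry a hydrogen.

One set of geometries, optimised at B3LYP-D3(BJ)/def2-SVP, serves both levels; each reaction energy is taken between the reactant and the product, each at its lowest located minimum; the comparison is of electronic energies in the gas phase.

For this step the calculation gives a reaction energy of -37.7 kcal/mol at B3LYP-D3(BJ)/def2-SVP and of -28.4 kcal/mol at B3LYP-D3(BJ)/def2-TZVP: a shift of +9.3 kcal/mol.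

Among the 360 steps counted for this class, the median shift is +6.1 kcal/mol, with eight of ten between +5.0 kcal/mol and +7.9 kcal/mol; this step, one of those counted, lies over that span.

With a further step of this class in hand, the class's rule gives that step's reaction energy at B3LYP-D3(BJ)/def2-TZVP as the one at B3LYP-D3(BJ)/def2-SVP plus 6.1 kcal/mol; 1.8 kcal/mol is the margin, that span's farthest reach from its median; the margin is on the shift between the two levels alone, not on how accurate either level is.

This step by the rule: -37.7 kcal/mol plus 6.1 kcal/mol comes to -31.6 kcal/mol, against -28.4 kcal/mol at B3LYP-D3(BJ)/def2-TZVP, 3.2 kcal/mol away, outside the margin. This step's reaction energy is better taken from ωB97M-V/def2-TZVP, which on the same geometries gives -39.1 kcal/mol.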